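How large is the barrier? I turn to the drawing to find out. `[cH:6]1ccnc2[nH][cH:3][c:7](-[c:8]3[c:4](c4c([s:1]3)ccc(c4)Cl)[CH3:5])[c:9]21` I start at the moving part, the bond C8-C7, which joins two five-membered rings. C8 sits in a ring with sulfur, fused to a benzene ring that carries chlorine. C7 sits in a pyrrole ring, fused to a six-membered ring that holds a nitrogen. The step is the passage of two linked aromatic rings through one plane. Next to the axis, S1 is bare, C4 bears a methyl group, C3 bears a hydrogen and C9 belongs to a fused ring. The origin of the geometries and energies is the neural network potential OrbMol v2. I hold one half still and turn the other in my head. In the flat form C4 lines up with C3, and S1 with C9. Before I open the results, I set down the forecast.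

The forecaster saw that two five-membered rings splay their outer angles, and reasoned that the flanking groups crowded each other less than on a pair of six-membered rings. Conjugation across the bond, between the electron-rich pyrrole-type ring and the thiophene ring, was judged the main force favouring flatness. In the flat form, a methyl hydrogen and H3 came near each other in a real but modest contact, while S1 met H6 in a mild, perhaps weakly attractive one. Those contacts together were still thought enough to prevent planarity, giving a twisted minimum where relief at the methyl balanced retained conjugation. The forecaster also pictured the methyl turning during the passage and the flanking groups bending outward. The barrier was judged small, as conjugation regained in the flat form offset much of the strain.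

I take the angles first. In the form it leaves the twist about C8-C7 is about 45°, at the saddle point 0°, in the form it reaches about 50°. The forecast of 42° for the twist at the start was about 3° too narrow. The torsion C4-C8-C7-C9 measures 180° at the transition state. C8-C7 stays at 1.46 Å throughout. The potential mimics ωB97M-V with def2-TZVPD. Then I go to the edges of the turning rings. Where C4 passes C3, the nearest approach is H5···H3 at 2.18 Å. Where S1 passes C9, S1···H6 closes to 2.60 Å at the saddle. The angle C8-C7-C3 reads 127° at the saddle point, against 126° in the form it leaves and 127° in the form it reaches. Then I come back to my question. The scale is gas-phase electronic energy, from the first minimum. I find a climb of 2.3 kcal/mol to the saddle point. A single starting conformer lies behind the barrier. The end minus the start comes to 0.0 kcal/mol, and the two count as level. For the barrier the forecast stood at 2.5 kcal/mol, 0.2 kcal/mol too high. The passage with C4 facing C9 was not computed.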